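The ring of atoms in which the bonds change is read from the reaction as drawn: `CC(C)(C)OC(=O)[CH:8]=[N+:5]=[N-:2].Br[C:3]#[CH:6]>>CC(C)(C)OC(=O)[C@H:8]1[N:5]=[N:2][CH:6]=[C:3]1Br`. The step drawn here, read from left to right, is a 1,3-dipolar cycloaddition of a diazo compound to an alkyne. At the saddle point the reacting atoms form a ring of five atoms: C8, N5 and N2 from the diazo compound, C3 and C6 from the alkyne. The diazo compound, `CC(C)(C)OC(=O)[CH:8]=[N+:5]=[N-:2]`, is a tert-butyl ester. Its C8 carries one hydrogen and the carbonyl carbon of the ester group, and a double bond joins it to N5. As drawn, N5 bears a formal positive charge and the terminal N2 a formal negative charge, with a double bond between the two. The alkyne, `[CH:6]#[C:3]Br`, has two carbons: C3 carries the bromine, C6 carries one hydrogen, and a triple bond joins them. The ester group with its tert-butyl group, the bromine on C3 and the hydrogens on C8 and C6 stand outside the five reacting atoms. Two bonds form between the two molecules. C8-C3 forms, and this joins the carbon that bears the ester group to the carbon that bears the bromine. N2-C6 forms, and this joins the terminal nitrogen to the carbon that bears the hydrogen of the alkyne. C8-N5 drops to a single bond. C3-C6 drops to a double bond. N5-N2 is drawn as a double bond on both sides of the arrow. The product, `CC(C)(C)OC(=O)[C@H:8]1[N:5]=[N:2][CH:6]=[C:3]1Br`, holds a new ring of five atoms that carries no formal charge; C8 is a drawn stereocentre bearing its hydrogen and the ester group, and the bromine stands on the ring double bond at C3. Counted from the separated molecules; in this class two molecules meet at the saddle point; all at B3LYP-D3(BJ)/def2-SVP, geometries and harmonic frequencies too, as ideal gases at 298.15 K and 1 atm each. Added here are the changes in zero-point energy and thermal enthalpy and the entropy term, which is minus the temperature times the change in entropy. 14.2 kcal/mol in electronic energy, 26.0 kcal/mol in free energy: a correction of +11.8 kcal/mol. By itself the entropy term is +11.6 kcal/mol: two molecules that moved freely are one unit at the saddle point, and that motion is now vibration. In the 227 reactions counted for this class the median correction is +12.8 kcal/mol, four in five from +11.6 kcal/mol to +14.4 kcal/mol; here it lies inside that range. Among these reactions a correction of +12.8 kcal/mol brought the electronic barrier to the one in free energy, within a margin of 1.6 kcal/mol, in at least four cases in five. Here: 27.0 kcal/mol by the sum, 26.0 kcal/mol by the calculation: 1.0 kcal/mol apart, inside the margin.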